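Look at this drawing, `C=C[N:7]=[N+:6]=[N-:2].Brc1ccc([C:9]#[CH:4])cc1>>C=C[n:7]1[n:6][n:2][c:9](-c2ccc(Br)cc2)[cH:4]1`: the bonds you have to make are N7-C4 and N2-C9. What has to break? No bond is drawn as breaking outright. Read the two sides with care, though. C4-C9 is a triple bond in `C#Cc1ccc(Br)cc1` and a ring bond in the product `C=C[n:7]1[cH:4][c:9](-c2ccc(Br)cc2)[n:2][n:6]1`, and N7-N6 and N6-N2 are double bonds in the azide `C=CN=[N+]=[N-]` and ring bonds in that product.

Count what each partner brings. The azide brings three nitrogens in a row, N7, N6 and N2, with a formal plus charge on N6 and a formal minus charge on N2. The two end nitrogens get new partners, and N6 in the middle gets none. The alkyne brings C9, which carries the ring with the bromine, and C4, which carries a hydrogen. Pair them as drawn, N7 with C4 and N2 with C9, and the five atoms N7, N6, N2, C9 and C4 stand in one ring.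

What changes from member to member? Only the group on N7, and N7 is itself one end of a new bond. The variation sits directly on a reacting atom, and the alkyne is one and the same throughout.

You can sort the six by the atom attached to N7. In the vinyl member it is a carbon of a carbon-carbon double bond. In the methylsulfonyl member, `CS(=O)(=O)N=[N+]=[N-]`, it is a sulfur that also holds two oxygens and a methyl group. In the other four it is a carbon with single bonds only: `CN=[N+]=[N-]` for methyl, `CCN=[N+]=[N-]` for ethyl, `C=CCN=[N+]=[N-]` for allyl and `COCN=[N+]=[N-]` for methoxymethyl. Go one atom further out in those last three, and you meet a methyl carbon in ethyl, a carbon of a double bond in allyl and an oxygen in methoxymethyl.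

How high is the climb, then, and what moves along with it? Here the level is ωB97M-V/def2-TZVP//B3LYP-D3(BJ)/def2-SVP in the gas phase, energies are told in electronic energy and a barrier is measured from the separated molecules, save where something else is named. Begin with two members that differ in the kind of carbon on N7: in the calculation, the barrier in electronic energy above the separated molecules at ωB97M-V/def2-TZVP//B3LYP-D3(BJ)/def2-SVP in the gas phase for the methyl member, 20.2 kcal/mol, is lower than that for the vinyl member, 21.4 kcal/mol. Now take two members whose groups differ one atom further out: here, the barrier in electronic energy above the separated molecules at ωB97M-V/def2-TZVP//B3LYP-D3(BJ)/def2-SVP in the gas phase for the methoxymethyl member, 19.9 kcal/mol, and that for the ethyl member, 19.8 kcal/mol, are about the same. The two members still open are the sulfur one and allyl: computed, the barrier in electronic energy above the separated molecules at ωB97M-V/def2-TZVP//B3LYP-D3(BJ)/def2-SVP in the gas phase for the methylsulfonyl member, 20.9 kcal/mol, and that for the allyl member, 19.9 kcal/mol, are about the same. The series covers a range of 1.6 kcal/mol between the lowest and the highest value of the barrier in electronic energy above the separated molecules at ωB97M-V/def2-TZVP//B3LYP-D3(BJ)/def2-SVP in the gas phase in the series.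

Now the reaction energies, which compare the two sides of the drawing. For the six computed products, in rising order of the reaction energy in electronic energy between the separate, relaxed molecules of the two sides at ωB97M-V/def2-TZVP//B3LYP-D3(BJ)/def2-SVP in the gas phase: the ethyl member, -76.3 kcal/mol, and the methyl member, -76.3 kcal/mol, and the allyl member, -76.0 kcal/mol, and the methoxymethyl member, -75.3 kcal/mol, about the same; the vinyl member, -73.1 kcal/mol; the methylsulfonyl member, -66.7 kcal/mol. Does the reaction energy go along with the barrier here?

Among the six members, in every pair that differs in both, the lower barrier in electronic energy above the separated molecules at ωB97M-V/def2-TZVP//B3LYP-D3(BJ)/def2-SVP in the gas phase goes with the lower reaction energy between the separate, relaxed molecules of the two sides.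

What do the two new bonds look like at the transition state? The bond orders are of Wiberg's kind, in the IAO basis, at B3LYP-D3(BJ)/def2-SVP. In the calculation, the transition state is early in all six members. Take the vinyl member: N7-C4 stands at 23% of its change in bond order at the transition state of the vinyl member, and N2-C9 stands at 21% of its change in bond order. Which of the two has come further? At the transition state of the vinyl member, N7-C4 and N2-C9 are about equally far along. Does the member with sulfur on N7 read differently? Here N7-C4 stands at 23% of its change in bond order at the transition state of the methylsulfonyl member, and N2-C9 stands at 22% of its change in bond order. Again, N7-C4 and N2-C9 are about equally far along at the transition state of the methylsulfonyl member.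

Turn from bond orders to distances. The optimised structures have N7-C4 at 2.17 Å and N2-C9 at 2.23 Å at the transition state of the vinyl member, N7-C4 at 2.15 Å and N2-C9 at 2.24 Å at the transition state of the methylsulfonyl member and N7-C4 at 2.14 Å and N2-C9 at 2.28 Å at the transition state of the methyl member. For the remaining three you find N7-C4 at 2.14 Å and N2-C9 at 2.28 Å at the transition state of the ethyl member, N7-C4 at 2.14 Å and N2-C9 at 2.27 Å at the transition state of the allyl member and N7-C4 at 2.14 Å and N2-C9 at 2.27 Å at the transition state of the methoxymethyl member. Does the N2-C9 distance at the transition state go along with the barrier?

Among the six members, in every pair that differs in both, the lower barrier in electronic energy above the separated molecules at ωB97M-V/def2-TZVP//B3LYP-D3(BJ)/def2-SVP in the gas phase goes with the longer N2-C9 distance at the transition state.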